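Look at what sits on the reacting atoms in this reaction, and read the labels with me: `CC(=O)OC[C@:2]1(C(F)(F)F)[CH2:1][C:9](=O)[O:8]1>>CC(=O)OC[C:2](C(F)(F)F)=[O:8].O=[C:9]=[CH2:1]`. The step drawn here, read from left to right, is a [2+2] cycloreversion of a beta-lactone to a ketene and a carbonyl compound.

What does C2 carry? It bears a trifluoromethyl group and a methylene group whose oxygen is part of an acetate ester, and it is bonded to C1 and O8 as well. The drawing also gives C2 a defined configuration. And C1? It is a methylene carbon with two hydrogens, lying between C2 and C9. C9 is the carbonyl carbon of the lactone, and its single bond to O8 is the ester link. On the left you have one molecule, and its ring has four members.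

What do you have on the right? Two molecules. One is a ketone, with C2 as its carbonyl carbon and O8 as its carbonyl oxygen. The other is ketene, a chain of C1, C9 and the carbonyl oxygen of C9, with the two hydrogens on C1. Which bonds are gone? C1-C2 breaks, and O8-C9 breaks. Which are new? You get two double bonds between atoms that were already neighbours: C1-C9 rises to a double bond, and C2-O8 rises to a double bond.

By reaction energy is meant the difference between the separate, relaxed molecules of the two sides; electronic energies in the gas phase are used throughout; the two levels differ in how the energy is computed, not in the structures: the geometries are those of B3LYP-D3(BJ)/def2-SVP. This step's reaction energy is 34.9 kcal/mol at M06-2X/def2-TZVP and 36.0 kcal/mol at ωB97M-V/def2-TZVP, a shift of +1.1 kcal/mol. Among the 167 steps counted for this class, the shift has a median of +1.6 kcal/mol, eight of ten from +1.0 kcal/mol to +2.1 kcal/mol; this step is among those counted and lies inside that span. Given a further step of the class, the class's rule gives that step's reaction energy at ωB97M-V/def2-TZVP as the one at M06-2X/def2-TZVP plus 1.6 kcal/mol, give or take 0.6 kcal/mol (how far that span reaches from its median); the margin tells how well the one level can stand in for the other in this class, not how accurate either is. This step by the rule: 34.9 kcal/mol plus 1.6 kcal/mol comes to 36.5 kcal/mol; the value computed at ωB97M-V/def2-TZVP is 36.0 kcal/mol, 0.5 kcal/mol away, inside the margin.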